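`C[O:6][C:8](C)(C)[CH:2](N)[CH:4](C)O`

The ring of four atoms in which the bonds change at the saddle point consists of C2, C4, C8 and O6, in the step `C[O:6][C:8](C)(C)[CH:2](N)[CH:4](C)O>>C[O:6][CH:2](N)[C:8](C)(C)[CH:4](C)O`. In this step, as in every member of its class, a carbon-carbon bond forms, a carbon-oxygen bond forms, a carbon-carbon bond breaks and a carbon-oxygen bond breaks; the members are steps that start from one molecule, all from two public data sets and recomputed here. The sorting looks at the changing bonds and at which of them share an atom, at nothing beyond in the molecule; the members hold up to 10 non-hydrogen atoms. The reactant `C[O:6][C:8](C)(C)[CH:2](N)[CH:4](C)O` is a neutral open chain with no ring and no double bond. C2 stands between C8 and C4 and bears an amino group and one hydrogen. C8 carries two methyl groups and no hydrogen, and its fourth bond runs to O6, the oxygen of a methoxy group. C4 bears a methyl group, a hydroxyl group and one hydrogen. Of the three heteroatoms, O6 alone has a bond that changes; the amino nitrogen on C2 and the hydroxyl oxygen on C4 lie outside the four reacting atoms. C2-C4 breaks and C8-C4 forms, so the partner of C4 changes from C2 to C8. C8-O6 breaks and C2-O6 forms, so the partner of O6 changes from C8 to C2. The two bonds that break share no atom, and the two that form share none either; each bond that forms shares one atom with each bond that breaks. New in the product `C[O:6][CH:2](N)[C:8](C)(C)[CH:4](C)O` are a carbon C2 that bears both oxygen and nitrogen, and a carbon C8 that is bonded to four carbons. In this class one molecule passes through the saddle point; level, geometries and harmonic frequencies: B3LYP-D3(BJ)/def2-SVP; an ideal gas, 298.15 K, 1 atm; barriers count from the minimum at the reactant end of the path. A Gibbs free energy of activation adds to the electronic barrier the changes in zero-point energy, thermal enthalpy and, times minus the temperature, entropy. This step has an electronic barrier of 74.7 kcal/mol; in free energy it stands at 69.5 kcal/mol: a correction of -5.2 kcal/mol. The entropy term alone comes to -0.9 kcal/mol: a single molecule keeps its translation and nearly all its rotation on the way to the saddle point. 92 steps counted for the class: a median correction of -4.9 kcal/mol, four in five between -6.5 kcal/mol and -2.4 kcal/mol; this step's correction lies inside that range. For a further step of the class: its electronic barrier less 4.9 kcal/mol, margin 2.5 kcal/mol: enough in at least four of five counted steps. Applied here the rule yields 69.8 kcal/mol, the calculation 69.5 kcal/mol; that leaves 0.3 kcal/mol, which is inside the margin. B3LYP-D3(BJ)/def2-SVP puts this step's electronic barrier too low: on the same geometries ωB97M-V/def2-TZVP gives 85.6 kcal/mol.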